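`[Pd:4]([CH2:5][CH2:1]c1ccc(C(NCCNc2ccc(nn2)-n2nc(cc2)C)=O)o1)([Cl:3])<-[C:6]1N(C(C)C)C=CN1C(C)C`

The organic partner hangs from Pd4 through C5, which is bonded to C1, and C1 carries H1 and a furan ring; from the far side of that furan an amide chain runs to a pyridazine ring bearing a methylpyrazole. You asked what this alkyl does next on the metal, and here is the step: `[Pd:4]([CH2:5][CH2:1]c1ccc(C(NCCNc2ccc(nn2)-n2nc(cc2)C)=O)o1)([Cl:3])<-[C:6]1N(C(C)C)C=CN1C(C)C>>[PdH:4]<-1(<-[CH:1](=[CH2:5]1)c1oc(cc1)C(=O)NCCNc1nnc(-n2ccc(C)n2)cc1)(<-[C:6]1N(C=CN1C(C)C)C(C)C)[Cl:3]`. Arrows mark ligand atoms that lend electrons to the metal, and arrows from neighbouring carbons stand together for one side-on hold. The step is the loss of a beta hydrogen from a palladium alkyl to the metal. The ligands of Pd4 at the start include a diisopropyl imidazolylidene carbene and chloride. Both energies and geometries were taken from the neural network potential OrbMol v2. In the drawing Pd4-H1 forms while C1-H1 breaks; C1 joins Pd4 as part of the bound alkene. The drawing leaves it out, but at the start H1 and C1 are already held by Pd4, an agostic contact. This is a single step of the cycle, from a complex treated as already formed.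

The forecaster saw the drawing, the type of step and a note on the start, and no number. It reasoned that H1 and C1 already touched Pd4, so no site had to open and no ligand had to leave, and only C1-H1 had to stretch while Pd4 closed onto H1, which pointed to a small barrier. It judged that C5, opposite the carbene carbon C6, competed with that strong donor across the metal and weakened Pd4-C5, while chloride across from H1 left Pd4 electron-poor and tightened its hold on that hydrogen. It thought the furan on C1 would stabilise the new double bond and help C1 carry positive character as H1 left. In the end form it placed the alkene opposite the carbene and the hydride opposite chloride, and it weighed the lost alkyl and carbon-hydrogen bonds against the new hydride bond and the alkene hold, which pointed to a step about level and slightly uphill. It treated the isopropyl groups and the distant amide tail as spectators. It pictured a late transfer, with Pd4-H1 almost finished and C1-H1 well stretched at the saddle point.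

Now for what the calculation found, following the moving hydrogen first. C1-H1 is 1.22 Å at the outset and 1.63 Å at the top. On C1-H1 at the transition state the forecaster gave 1.50 Å, which is 0.13 Å too short. Pd4-H1 runs from 1.56 Å at the top to 1.54 Å at the finish. The forecast of 1.60 Å for Pd4-H1 at the transition state ended up 0.04 Å too long. Around that hydrogen, the other contacts shift as well. At the outset Pd4-C1 is 2.29 Å, at the top 2.23 Å. Pd4-C5 runs from 2.01 Å through 2.11 Å at the top to 2.27 Å. C5-C1 goes from 1.48 Å at the outset to 1.41 Å at the top and to 1.36 Å at the finish. Pd4-C6 reads 2.06 Å at the top, against 2.11 Å at the outset and 1.99 Å at the finish. Pd4-Cl3 reads 2.38 Å at the top, against 2.33 Å at the outset and 2.43 Å at the finish. At the start C5 stands across Pd4 from C6, at the end the former H1 from Cl3, and no rearranged form was calculated. The energies come next, and they carry a correction. OrbMol v2 aims to copy ωB97M-V/def2-TZVPD, and a small network trained at this level on like steps corrected the electronic energies. One convention remains to fix. Values are gas-phase electronic energy, counted from the first minimum. The path passes over a saddle point 1.7 kcal/mol above the start. The path began from a single starting conformer. For the barrier the guess was 4.5 kcal/mol, 2.8 kcal/mol too high. The end lies 6.2 kcal/mol below the start. For end minus start the guess came to 1.5 kcal/mol, 7.7 kcal/mol too high. Keep two cautions beside these energies. One barrier of the step, forward or back, is near the error of the method. Zero-point energy is missing from the electronic energies, and a hydrogen moves in this step.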